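`FC(F)(F)c1ccc([N:9]=[N+:6]=[N-:7])cc1.C=[C:4]=[CH2:8]`

Start from the drawing. N9 is the azide nitrogen that carries the aryl ring, and the trifluoromethyl group sits para to it on that ring. N6 is the middle azide nitrogen and N7 the bare end. In the partner, C4 is the central carbon of a three-carbon chain with two cumulated double bonds, and C8 is one of its methylene ends. C4 and C8 carry no substituents beyond that second methylene carbon and their hydrogens.

The reaction as drawn: `FC(F)(F)c1ccc([N:9]=[N+:6]=[N-:7])cc1.C=[C:4]=[CH2:8]>>C=[C:4]1[N:9](c2ccc(C(F)(F)F)cc2)[N:6]=[N:7][CH2:8]1`

N9-C4 and N7-C8 are the two bonds that form, and a ring of five atoms closes. N9-N6 drops to a single bond, and so does C4-C8. The remaining methylene stays outside the ring, on a double bond to C4.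

As drawn, from left to right, this step is a 1,3-dipolar cycloaddition of an azide to an alkene.

How high is the climb for this step, and how many correct numbers can one saddle point carry? Which kind of energy is being quoted, and where does the count start?

My convention for these notes: unless something else is named, barriers are counted from the separated molecules and given in electronic energy, in the gas phase, at ωB97M-V/def2-TZVP//B3LYP-D3(BJ)/def2-SVP. On that footing the calculation gives a barrier of 21.6 kcal/mol at ωB97M-V/def2-TZVP//B3LYP-D3(BJ)/def2-SVP in the gas phase, in electronic energy, above the separated molecules.

Now go through the kinds of energy in turn. Zero-point energy comes along with a barrier of 22.9 kcal/mol at ωB97M-V/def2-TZVP//B3LYP-D3(BJ)/def2-SVP in the gas phase, in electronic energy with zero-point energy, above the separated molecules. Enthalpy comes with a barrier of 22.2 kcal/mol at ωB97M-V/def2-TZVP//B3LYP-D3(BJ)/def2-SVP in the gas phase, in enthalpy, above the separated molecules. The free-energy count then stands at a barrier of 34.1 kcal/mol at ωB97M-V/def2-TZVP//B3LYP-D3(BJ)/def2-SVP in the gas phase, in free energy (harmonic, 1 atm), above the separated molecules. Changing the treatment of low modes gives a barrier of 34.8 kcal/mol at ωB97M-V/def2-TZVP//B3LYP-D3(BJ)/def2-SVP in the gas phase, in free energy (low modes after Grimme, 1 atm), above the separated molecules.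

One more choice remains. The standard state of a free energy for a dissolved species is the agreed reference concentration at which that species is taken to be present. Switching to that reference gives a barrier of 32.2 kcal/mol at ωB97M-V/def2-TZVP//B3LYP-D3(BJ)/def2-SVP in the gas phase, in free energy (harmonic, 1 M), above the separated molecules. The low-mode version comes to a barrier of 32.9 kcal/mol at ωB97M-V/def2-TZVP//B3LYP-D3(BJ)/def2-SVP in the gas phase, in free energy (low modes after Grimme, 1 M), above the separated molecules.

Next, the zero. The other starting point gives the step a barrier of 25.7 kcal/mol at ωB97M-V/def2-TZVP//B3LYP-D3(BJ)/def2-SVP in the gas phase, in electronic energy, above the complex of the two partners. The free-energy count from the same complex is a barrier of 28.4 kcal/mol at ωB97M-V/def2-TZVP//B3LYP-D3(BJ)/def2-SVP in the gas phase, in free energy (harmonic, 1 atm), above the complex of the two partners.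

How far apart do the two zeros lie? Counted from the complex of the two partners the barrier in electronic energy at B3LYP-D3(BJ)/def2-SVP in the gas phase is 5.8 kcal/mol higher than counted from the separated molecules. Keep basis-set superposition in mind: with a double-zeta basis, partners that sit close use each other's basis functions, so the complex and the saddle point both come out a few kcal/mol too low relative to the separated molecules.

Where does the step lead? The step has a reaction energy of -35.4 kcal/mol at B3LYP-D3(BJ)/def2-SVP in the gas phase, in electronic energy, between the minima at the two ends of the path. The same path has a reaction energy of -39.0 kcal/mol at ωB97M-V/def2-TZVP//B3LYP-D3(BJ)/def2-SVP in the gas phase, in electronic energy, between the minima at the two ends of the path.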